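The forecaster could see two drawn structures, the list of bonds that change, and the method that would be used. It could see no energy, no length and no bond order. The reactant is `[H]/N=[CH:5]/[C:9](=[O:2])[C:4](C)=[C:6](N)N` and the product is `[H]/N=[CH:5]/[C:6](N)(N)[C:4](C)=[C:9]=[O:2]`.

What do the drawings alone say? In the reactant the iminomethyl carbon C5 is bonded to the carbonyl carbon C9. C9 is bonded to O2 and to C4, which bears a methyl group and is doubly bonded to C6, the carbon with two amino groups. In the product C5 sits on C6 instead. C6-C5 forms and C9-C5 breaks. C6-C4 drops to a single bond, C9-C4 rises to a double bond, and C9 ends up doubly bonded both to C4 and to O2, as a ketene unit. The atoms C5, C9, C4 and C6 make up a ring of four at the transition state, and O2 lies outside it.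

How did the forecaster get from there to a barrier? The forecaster reasoned that a carbon group migrating across a loop of four atoms would have poor orbital continuity. It reasoned that the carbon-carbon bond to C9 should be largely broken while the new bond gives little back. The forecaster judged that the ketene product would be less stable than the conjugated reactant, and that the lost conjugation would not be compensated. A costly rearrangement was what it expected.

Where would the saddle point lie? The forecaster argued that the product should stand above the reactant in energy, and that the gain from the new tetrahedral centre would be felt only once the forming bond is nearly made. It expected a late transition state on these grounds.

What about the two lengths? The forecaster pictured C5 bridging the edge from C9 to C6, and it expected C5 to be slightly closer to C9. The forming bond should then be the longer of the two in its view.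

Now to the calculation, beginning with geometry. The bond that breaks starts with C9-C5 measuring 1.52 Å at the reactant end of the path. The optimised saddle point has C9-C5 measuring 2.02 Å at the transition state. On this distance, the forecast of 2.05 Å for C9-C5 is 0.03 Å longer than the calculated value and counts as a hit.

The other side of the bridge comes next. The same structure shows C6-C5 measuring 2.09 Å. The forecast of 2.15 Å for C6-C5 is 0.06 Å longer than the calculated value and counts as a hit. Once the migration is complete, the path arrives at C6-C5 measuring 1.53 Å at the product end of the path.

How far has each bond come by then? A convention is needed for this: charges are IAO charges and bond orders are Wiberg bond orders in the IAO basis, at B3LYP-D3(BJ)/def2-SVP. The computed saddle point carries a bond order of 0.36 for C6-C5 at the transition state and a bond order of 0.36 for C9-C5. In the frame that C5 crosses, there is a bond order of 1.56 for C9-C4, a bond order of 0.99 for C6-C4 and a bond order of 1.81 for C9-O2. Counted as progress, C6-C5 has made 38% of its change in bond order, while C9-C5 has made 63% of its change in bond order. On average the two forming and breaking bonds stand at 51% of their change in bond order. As to the place of the saddle point on the path, the blind forecast that the transition state would be late does not hold: this is a central transition state.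

Does C5 carry charge while it bridges? The migrating carbon has 0.04 e on C5 at the reactant end of the path and -0.12 e on C5 at the transition state. The carbon it leaves has 0.29 e on C9 at the reactant end of the path and 0.35 e on C9 at the transition state.

Is there a resting point along the way? In the calculation, the path has a single stage.

The energies remain, and they need their convention too: barriers are counted from the minimum at the reactant end of the path; unless something else is named they are given in electronic energy, in the gas phase, at ωB97M-V/def2-TZVP//B3LYP-D3(BJ)/def2-SVP. From end to end the rearrangement has a reaction energy of 18.6 kcal/mol in electronic energy between the minima at the two ends of the path at ωB97M-V/def2-TZVP//B3LYP-D3(BJ)/def2-SVP in the gas phase.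

How high is the climb? The calculation finds a 62.5 kcal/mol barrier in electronic energy above the minimum at the reactant end of the path at ωB97M-V/def2-TZVP//B3LYP-D3(BJ)/def2-SVP in the gas phase. Set beside that number, the blind forecast of 42.0 kcal/mol for the barrier in electronic energy above the minimum at the reactant end of the path at ωB97M-V/def2-TZVP//B3LYP-D3(BJ)/def2-SVP in the gas phase lies 20.5 kcal/mol under the calculated value.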